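The groups next to the metal come first, and the step reads: `[Ni:3](<-[C:4]1N(C(C)C)C=CN1C(C)C)([Cl:6])[CH2:2][CH2:1]c1cc(C(=O)Nc2sc(cn2)C2CCC2)ccc1F>>[NiH:3]<-1([Cl:6])(<-[CH2:2]=[CH:1]1c1cc(C(=O)Nc2sc(cn2)C2CCC2)ccc1F)<-[C:4]1N(C(C)C)C=CN1C(C)C`. In the starting complex Ni3 holds a diisopropyl imidazolylidene carbene and chloride; the alkyl chain completes the set, with C2 on the metal and C1 joined to C2. C1 also carries a fluorinated aryl ring, and this ring bears an amide that leads to a thiazole with a cyclobutyl group. A complete answer names the step before anything else is argued. The step is the loss of a beta hydrogen from a nickel alkyl to the metal. Which bonds change at the reacting centre? In the drawing Ni3-H1 forms, and C1-H1 breaks; C1 joins Ni3 as part of the bound alkene. OrbMol v2 (a neural network potential) provided the structures and energies. The answer must add a further point to the sketch. The drawing omits it, but at the start H1 and C1 are already held by Ni3, an agostic contact.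

The forecaster saw the structures, the type of step, the method and a remark on the start, and no number. The forecaster took the start for an already held species, with most of the reorganisation paid for, and reasoned that the hydrogen had only a short way to travel from C1 onto the metal. It judged that electron-poor nickel pulling on that hydrogen, with an open site beside C2, pointed to a small barrier. The carbene was judged a strong donor that stayed in place and kept the metal rich enough to push electrons back into the forming alkene, while the alkene finished in the site opposite this carbene, which weakened its hold somewhat, and the hydride settled comfortably opposite the weak chloride in a tidy square-planar product. The forecaster credited the aryl ring on C1 twice, for stabilising the developing alkene by conjugation and for making it a better acceptor of metal electrons, though it judged that the ortho fluorine and the ring added some crowding near the metal; it set aside the remote amide and thiazole. Trading a carbon-hydrogen bond and a nickel-carbon bond for a nickel-hydrogen bond and an alkene hold looked mildly uphill to the forecaster, with the barrier only a little above the product. The saddle point was taken to be late, with the nickel-hydrogen distance already near a true hydride length and slightly beyond its final value.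

The geometry comes next in the answer. In the starting form C1-H1 is 1.22 Å, and in the starting form Ni3-C1 stands at 2.11 Å. Ni3-H1 is 1.62 Å in the starting form, 1.45 Å at the top of the barrier and 1.44 Å in the final form. The guess for Ni3-H1 at the saddle, 1.48 Å, turned out 0.03 Å too long. No length is given for C1-H1 at the transition state, where the method is less certain. What happens along the chain? In the starting form C2-C1 is 1.48 Å, at the top of the barrier 1.40 Å, in the final form 1.36 Å, and Ni3-C2 is 1.89 Å in the starting form and 2.00 Å at the top of the barrier. How do the ligands that stay on Ni3 respond? Ni3-C4 passes from 1.96 Å in the starting form to 1.91 Å at the top of the barrier and to 1.87 Å in the final form, and at the top of the barrier Ni3-Cl6 comes to 2.23 Å; it is 2.17 Å in the starting form and 2.26 Å in the final form. At the top of the barrier the angle C4-Ni3-H1 comes to 85°; it is 90° in the starting form and 76° in the final form. On Ni3, C2 lies opposite C4 at the start and the former H1 opposite Cl6 at the end; forms with the ligands rearranged were left out.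

The energies follow. OrbMol v2 approximates ωB97M-V/def2-TZVPD; a small network taught at that level on similar steps corrected its electronic energies. All three points were computed with paired spins, as a singlet. The zero is the starting minimum, in gas-phase electronic energy, if nothing else is said. The step requires a climb of 2.8 kcal/mol in electronic energy to the saddle point, and it carries a free energy barrier of 2.2 kcal/mol at 298 K and one atmosphere (low modes after Grimme). The barrier is that of a single initial conformer. The guess for the barrier in electronic energy, 7.5 kcal/mol, lay 4.7 kcal/mol too high. The second minimum sits 1.2 kcal/mol above the first in electronic energy, and the free energy of the step at 298 K comes to 0.7 kcal/mol. The forecast of 4.5 kcal/mol for end minus start in electronic energy turned out 3.3 kcal/mol too high. A careful answer closes with its reservations. The correction enters the electronic energy only, and the thermal terms are the potential's own. Electronic energies hold no zero-point energy, while a hydrogen moves in this step. In one direction, forward or back, the barrier is near the error of the method. This is one step of the cycle, from a complex taken as already formed.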